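Question: for the addition of `C[C:7]([NH2:6])=O` across the double bond of `C/[CH:2]=[CH:5]\N` to give `C[C:7](=O)[CH:5](N)[CH:2](C)[NH2:6]`, how high is the barrier, how long are the two bonds to N6 at the transition state, and where along the path does that transition state lie?

On seeing the structures, the forecaster thought of a four-center group transfer. As drawn, C7-C5 forms, N6-C2 forms and C7-N6 breaks, and the reacting atoms C7, N6, C2 and C5 make a ring of four atoms at the transition state. The forecaster reasoned that a ring of this size would give poor orbital overlap, so that the barrier should be high. It reasoned further that the amino group on C5 would push electron density toward C2. The forecaster argued that C2 would then have to accept a nucleophilic nitrogen while C5 would have to accept an electrophilic acyl carbon, and that this mismatch of polarity should take away any ionic help. The forecaster thought that breaking C7-N6 would also cost the stabilisation that the amide draws from the lone pair of its nitrogen next to the carbonyl group. The barrier was therefore expected to be very high.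

For the geometry, the forecaster pictured the nitrogen as a migrating atom whose old and new bonds would both be stretched to a like degree. It expected N6-C2 to be slightly the longer of the two. The forecaster judged that the changing bonds would stand roughly midway, and that a high barrier beside a small reaction energy should put the transition state at the centre of the path.

Now to the calculation, beginning with names: partner A is `C[C:7]([NH2:6])=O`, which bears N6 and C7, and partner B is `C/[CH:2]=[CH:5]\N`, which bears C2 and C5. The geometry comes before the energies. For the new bond to nitrogen, the optimised saddle point has an N6-C2 distance of 2.03 Å at the transition state, against an N6-C2 distance of 1.46 Å at the product end of the path. The blind forecast of 2.05 Å for N6-C2 at the transition state is 0.02 Å longer than the calculated value and counts as a hit. The amide bond starts from a C7-N6 distance of 1.36 Å at the reactant end of the path, and at the saddle point the structure shows a C7-N6 distance of 1.54 Å at the transition state. On this second length, the forecast of 2.00 Å for C7-N6 is 0.46 Å longer than the calculated value. The carbon-carbon contact completes the ring with a C7-C5 distance of 1.89 Å.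

How far have the bonds come? A convention is needed here: by bond order is meant the Wiberg bond order in the IAO basis, by charge the IAO charge, at B3LYP-D3(BJ)/def2-SVP. In these terms C7-C5 stands at 53% of its change in bond order at the transition state, and N6-C2 stands at 39% of its change in bond order. For the bond of the amide, C7-N6 stands at 33% of its change in bond order. The double bond of partner B appears as C5-C2 with a bond order of 1.23. On average the three forming and breaking bonds stand at 42% of their change in bond order. As for the place of the saddle point on the path, the blind forecast that the transition state would be central holds: the transition state is central.

Electrons move between the two molecules as well: partner B has given up 0.16 e of charge at the transition state.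

The energies remain, and for them the level is ωB97M-V/def2-TZVP//B3LYP-D3(BJ)/def2-SVP in the gas phase and the energies are given in electronic energy, unless something else is named; a barrier is counted from the complex of the two partners. The two ends of the path are linked by a reaction energy in electronic energy between the minima at the two ends of the path at ωB97M-V/def2-TZVP//B3LYP-D3(BJ)/def2-SVP in the gas phase that comes to 0.7 kcal/mol. A split of the climb into its parts is available from the separated molecules: the 32.7 kcal/mol of electronic energy to distort partner A, the 20.9 kcal/mol of electronic energy to distort partner B and the electronic interaction energy of -1.8 kcal/mol between them add up to the barrier of 51.8 kcal/mol in electronic energy above the separated molecules at B3LYP-D3(BJ)/def2-SVP in the gas phase. From the complex, the calculation arrives at a barrier of 62.4 kcal/mol in electronic energy above the complex of the two partners at ωB97M-V/def2-TZVP//B3LYP-D3(BJ)/def2-SVP in the gas phase. The blind forecast of 55.0 kcal/mol for the barrier in electronic energy above the complex of the two partners at ωB97M-V/def2-TZVP//B3LYP-D3(BJ)/def2-SVP in the gas phase lies 7.4 kcal/mol under the calculated value.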